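Which groups sit on the reacting atoms in `Clc1ccccc1[C@H:7]1[CH:8]=[CH:9][CH2:1]1>>Clc1ccccc1/[CH:7]=[CH:8]/[CH:9]=[CH2:1]`? C7 bears a chlorophenyl group and one hydrogen, and the chlorine stands on the benzene carbon next to the point of attachment. C7 is also the stereocentre of the reactant. C8 and C9 bear one hydrogen each and share the double bond. C1 is a methylene group, bonded to both C9 and C7.

What ring does the reactant hold besides the benzene ring? It holds a ring of four carbons with one double bond in it, and the chlorophenyl group stands outside that ring as a substituent. Going round the ring, the atoms are C7, C8, C9 and C1.

What must change to reach the product, `[CH2:1]=[CH:9]/[CH:8]=[CH:7]/c1ccccc1Cl`? The ring of four carbons is gone, and the same carbons now form an open chain. C7-C1 breaks. C7-C8 rises to a double bond, C9-C1 rises to a double bond, and C8-C9 drops to a single bond. The bond that is lost lies right at the carbon bearing the chlorophenyl group. No new bond appears between atoms that were apart in the reactant.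

Does any hydrogen move? Each carbon keeps the hydrogens it has as drawn: one each on C7, C8 and C9, two on C1. The chlorophenyl group is drawn unchanged on both sides.

What does the product look like at its two ends? C1 is now a terminal methylene group. At the other end, the benzene ring is attached directly to the double bond C7-C8, and the stereocentre at C7 is gone. As drawn, the chlorophenyl group and C9 stand on opposite sides of C7-C8, and the two double bonds of the chain are joined through C8-C9.

How high is the barrier to this ring opening?

No structure was relaxed in a solvent: each number there rests on single points at the gas-phase geometries and is set against the gas phase; energies are electronic, at B3LYP-D3(BJ)/def2-SVP, the barrier counted from the minimum at the reactant end of the path; 0.5 kcal/mol or less counts as about the same. The calculation finds a barrier of 28.0 kcal/mol in the gas phase for the opening of the ring.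

For acetonitrile, the conductor-like model leaves the barrier unchanged to the tenth of a kcal/mol; SMD raises it by 0.5 kcal/mol: both count as about the same as in the gas phase. For toluene, the conductor-like model leaves the barrier unchanged to the tenth of a kcal/mol; SMD raises it by 0.5 kcal/mol: both count as about the same as in the gas phase. Acetonitrile and toluene leave the barrier about where the other does, 0.0 kcal/mol apart, both in the conductor-like model.

The charges are IAO charges. The labelled atoms are C7, C8, C9 and C1, the carbons of the ring as drawn in the reactant: C7-C1 breaks, C7-C8 and C9-C1 rise to double bonds, and C8-C9 drops to a single bond. The labelled atoms bear about as much charge, whatever its sign, at the transition state as at the reactant end of the path. In every 100 steps computed alike whose labelled atoms bear about as much charge, signs aside, at the transition state, acetonitrile in the conductor-like model lowers the barrier in 55, raises it in 12 and leaves it about the same in 33: this step belongs to the 33 with about the same barrier; in SMD acetonitrile leaves this step's barrier about the same.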